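How much does this step cost me? I write it down: `C([CH:4]=[CH2:9])Oc1c(O)c(cc(Cc2ccc(cc2)F)[c:7]1)C(=O)c1ccc(cc1)Oc1ccccc1>>O=C(c1cc([c:7]2[C@H:4]([CH2:9])COc2c1O)Cc1ccc(F)cc1)c1ccc(cc1)Oc1ccccc1`.

I read the left side. C7 is a ring carbon with no hydrogen, and as drawn it carries the unpaired electron. One ring neighbour of C7 bears the fluorobenzyl group. The other bears an oxygen, and that oxygen holds the allyl chain: a methylene, then C4, then C9. C4 and C9 share the double bond, and C9 is the terminal methylene.

Now I commit to the bond count. One bond forms: C4-C7. No bond breaks. C9-C4 turns into a single bond. In the product C9 carries the unpaired electron, as a methylene on C4.

Read left to right, the step is a five-membered ring closure by an aryl radical onto an allyl group.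

Two questions are open. How far apart are C4 and C7 at the transition state? What does C9-C4 measure there, set against its drawn double and single bonds?

I take the double bond as my reference, with C9-C4 of length 1.32 Å at the reactant end of the path. Next I look at C4-C7 measuring 2.30 Å at the saddle point, alongside C9-C4 measuring 1.35 Å at the saddle. The single-bond reference comes with the new ring: C4-C7 measuring 1.52 Å in the path's last minimum, beside a C9-C4 distance of 1.48 Å in the path's last minimum.

Now I need energies. The neural network potential OrbMol v2 produced both geometries and energies. I fix the convention: counting starts at the path's first minimum, in gas-phase electronic energy.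

How high is the climb? The calculation finds a 2.8 kcal/mol barrier. Where does the step finish? I write down a reaction energy of -32.8 kcal/mol between the minima at either end. The barrier belongs to a single initial conformer. The potential was built to copy ωB97M-V/def2-TZVPD.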